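`[BH3-:4][NH3+:7].C[CH:8]=[O:9]`

Two bonds have to be made here, H4-C8 and H7-O9, and two have to be broken, B4-H4 and H7-N7. On top of that, C8-O9 drops to a single bond. Written out for the methyl member, the change is `[BH3-:4][NH3+:7].C[CH:8]=[O:9]>>[BH2:4][NH2:7].C[CH2:8][OH:9]`. Put in plain terms, H4 moves from boron to carbon, and H7 moves from nitrogen to oxygen. Both hydrogens end up on the same carbonyl group, one on each of its two atoms.

One partner is the same in all five members, `[BH3-:4][NH3+:7]`, with a negative formal charge drawn on B4 and a positive one on N7. H4 starts on the negative atom and H7 on the positive one. That partner ends as `BN`, drawn without charges. The other partner is a carbonyl compound, and it ends as an alcohol, for instance `CCO` in the methyl member. Each member has one transition state to look at.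

What varies is the group on C8, the carbon that takes up H4. That group sits one bond from a reacting atom, and none of its own atoms appears among the bonds that change. The five carbonyl partners are `CC=O` for methyl, `COCC=O` for methoxymethyl, `O=CC1CC1` for cyclopropyl, `CC(C)C=O` for isopropyl and `C=O` for hydrogen.

A chemist sorts these by the atom joined to C8. In the hydrogen member that atom is a hydrogen, and in the other four it is a carbon. In the methyl member this carbon bears three hydrogens. In the methoxymethyl member it bears two hydrogens and an oxygen, and that oxygen sits two bonds from C8. In the isopropyl and cyclopropyl members it bears one hydrogen and two further carbons. In the cyclopropyl member those two carbons are also bonded to each other, giving a ring of three carbons.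

The questions are plain. How high is the barrier for each member? Does anything else change from member to member along with it? And where do the four bonds stand at the top of the barrier?

First, the terms for all the energies here: unless something else is named, an energy here is an electronic energy at ωB97M-V/def2-TZVP on geometries from B3LYP-D3(BJ)/def2-SVP in the gas phase, and a barrier is counted from the separated molecules. Two results frame the series. The lowest barrier in electronic energy above the separated molecules at ωB97M-V/def2-TZVP//B3LYP-D3(BJ)/def2-SVP in the gas phase in the series is 2.0 kcal/mol, for the hydrogen member. The highest barrier in electronic energy above the separated molecules at ωB97M-V/def2-TZVP//B3LYP-D3(BJ)/def2-SVP in the gas phase in the series is 7.4 kcal/mol, for the cyclopropyl member. Of the three members left, the barrier in electronic energy above the separated molecules at ωB97M-V/def2-TZVP//B3LYP-D3(BJ)/def2-SVP in the gas phase for the methyl member, 5.2 kcal/mol, and that for the methoxymethyl member, 4.3 kcal/mol, are about the same. The third of them has a barrier of 3.6 kcal/mol in electronic energy above the separated molecules at ωB97M-V/def2-TZVP//B3LYP-D3(BJ)/def2-SVP in the gas phase for the isopropyl member. Across the five members the calculation gives a range of 5.4 kcal/mol between the lowest and the highest value of the barrier in electronic energy above the separated molecules at ωB97M-V/def2-TZVP//B3LYP-D3(BJ)/def2-SVP in the gas phase in the series.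

Now the reaction energies. Between the two sides of the equation, the carbonyl compound and its alcohol are what differ from member to member. In rising order of the reaction energy in electronic energy between the separate, relaxed molecules of the two sides at ωB97M-V/def2-TZVP//B3LYP-D3(BJ)/def2-SVP in the gas phase: the hydrogen member, -28.6 kcal/mol, and the methoxymethyl member, -27.8 kcal/mol, about the same; the isopropyl member, -23.0 kcal/mol, and the methyl member, -22.7 kcal/mol, about the same; the cyclopropyl member, -21.0 kcal/mol. Does the reaction energy go along with the barrier here? Among the five members, in every pair that differs in both, the lower barrier in electronic energy above the separated molecules at ωB97M-V/def2-TZVP//B3LYP-D3(BJ)/def2-SVP in the gas phase goes with the lower reaction energy between the separate, relaxed molecules of the two sides; in two further pairs the barrier differs though the reaction energy does not.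

Next comes the saddle point itself. How far apart are the atoms that trade the two hydrogens? The hydrogen member has lengths of 1.38 Å for H7-O9 and 1.43 Å for H4-C8 and 1.13 Å for H7-N7 and 1.35 Å for B4-H4 at the transition state of the hydrogen member. Beside it, the optimised structure of the cyclopropyl member has lengths of 1.32 Å for H7-O9 and 1.41 Å for H4-C8 and 1.17 Å for H7-N7 and 1.36 Å for B4-H4 at the transition state of the cyclopropyl member.

Distances are one measure, and bond orders are another. One term before going on: by bond order is meant the Wiberg bond order in the IAO basis, at B3LYP-D3(BJ)/def2-SVP. Where does the saddle point fall on the road from reactants to products? The transition state is early in all five members.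

How do the two new bonds compare within one member? H7-O9 has covered 26% of the way to its product bond order at the transition state of the hydrogen member, and H4-C8 has covered 41% of the way to its product bond order.

Each hydrogen loses one bond and makes another. Does the old bond of a hydrogen go at the same pace as its new one? Take the member with the ring: H7-O9 and H7-N7 are about equally far along at the transition state of the cyclopropyl member, and B4-H4 and H4-C8 are about equally far along at the transition state of the cyclopropyl member.

How do the two bonds being lost compare where the group on C8 has an open chain? B4-H4 is further along than H7-N7 at the transition state of the methyl member. Likewise, B4-H4 is further along than H7-N7 at the transition state of the methoxymethyl member.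

Now H7-O9 across all five members, the new bond on the oxygen. In rising order of the length of H7-O9 at the transition state: the cyclopropyl member, 1.32 Å, and the isopropyl member, 1.34 Å, and the methyl member, 1.34 Å, about the same; the hydrogen member, 1.38 Å, and the methoxymethyl member, 1.38 Å, about the same. Does this distance go along with the barrier? Among the five members, in every pair that differs in both, the lower barrier in electronic energy above the separated molecules at ωB97M-V/def2-TZVP//B3LYP-D3(BJ)/def2-SVP in the gas phase goes with the longer H7-O9 distance at the transition state; in four further pairs the barrier differs though that distance does not.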